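`CC(=O)N(C)[C:4]1=[CH:10][C:2](=[O:5])[C:6](=[O:7])[O:3]1>>CC(=O)N(C)[C:4]([CH:10]=[C:2]=[O:5])=[O:3].[C-:6]#[O+:7]`

`C[Si](C)(C)[C:4]1=[CH:10][C:2](=[O:5])[C:6](=[O:7])[O:3]1>>C[Si](C)(C)[C:4]([CH:10]=[C:2]=[O:5])=[O:3].[C-:6]#[O+:7]`

One class holds both reactions shown: taken from left to right as drawn, either one is a loss of carbon monoxide from a furan-2,3-dione to an alpha-oxoketene.

The single change between the two structures is the group on C4: the acetyl(methyl)amino member carries an acetyl(methyl)amino group there, bonded through its nitrogen, and the trimethylsilyl member carries a trimethylsilyl group, bonded through its silicon. The left-hand side of each reaction is one molecule, a five-membered ring of C4, C10, C2, C6 and O3, with carbonyl oxygens O5 on C2 and O7 on C6. The right-hand side is two molecules: an open-chain alpha-oxoketene and carbon monoxide, which consists of C6 and O7. Two bonds break, O3-C6 and C6-C2, and the ring is gone. No new pair of atoms is joined on the right. Four drawn bonds change order: O3-C4 rises to a double bond, which makes C4 a carbonyl carbon; C2-C10 rises to a double bond, which gives the ketene unit C10, C2, O5; C10-C4 drops to a single bond; and C6-O7, double on the left, is triple on the right. On both sides the group sits on C4, an atom whose bonds change, and C4 is next to O3 and C10. C6 lies two bonds from C4, through O3.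

Neither kind of energy has structures of its own: structures and harmonic frequencies are those of B3LYP-D3(BJ)/def2-SVP; the four reaction energies are computed at B3LYP-D3(BJ)/def2-SVP for the gas phase; right-hand side less left-hand side, taken between the separate, relaxed molecules of the two sides: that is either member's reaction energy; reaction energies are ranked with their signs, the more negative being the lower, and not ranked at 1.0 kcal/mol or less apart; zero-point correction means adding, for each molecule, the energy that its harmonic vibrations keep at absolute zero. In electronic energy the reaction energy of the acetyl(methyl)amino member is 15.4 kcal/mol and that of the trimethylsilyl member 24.3 kcal/mol: the acetyl(methyl)amino member is lower in reaction energy by 8.9 kcal/mol. Taken in the zero-point-corrected energy, the reaction energy is 11.1 kcal/mol in the acetyl(methyl)amino member's case and 19.8 kcal/mol in the trimethylsilyl member's; the difference comes to 8.7 kcal/mol, and the lower value belongs to the acetyl(methyl)amino member. Run the trimethylsilyl member's reaction forwards and the acetyl(methyl)amino member's backwards, on paper: the energy of that exchange is the trimethylsilyl member's reaction energy less the acetyl(methyl)amino member's. As the kind of energy changes, the acetyl(methyl)amino member's reaction energy shifts by -4.3 kcal/mol, the trimethylsilyl member's by -4.5 kcal/mol; that takes the difference from +8.9 kcal/mol to +8.7 kcal/mol: a change of 0.2 kcal/mol. From 235 reactions of this class 341 pairs were formed and counted: signs aside, the median is 4.3 kcal/mol for a reaction energy's shift and 0.1 kcal/mol for a difference's change, and 0.2 kcal/mol bounds the change in eight pairs out of ten; a lower member can be named in electronic energy in 196 pairs: in the zero-point-corrected energy the same member is lower in 193, the other in none, and the call is too close in 3; this pair is part of that count. Given a further pair from this class, take the difference in the zero-point-corrected energy to be its value in electronic energy: within 0.2 kcal/mol of that value eight times out of ten; in 193 of the 196 ranked pairs the lower member stays the same; for a single reaction energy the median shift is 4.3 kcal/mol, two times the difference's 0.1 kcal/mol or more; what is measured is the change of the kind of energy, not the error of the harmonic treatment. The rule, applied to this pair, misses by 0.2 kcal/mol, within the 0.2 kcal/mol allowed; in electronic energy as in the zero-point-corrected energy, the lower reaction energy belongs to the acetyl(methyl)amino member.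

How often such an estimate holds was counted on some computed cases of the class; for further cases it may hold less often.

On the same geometries the more reliable ωB97M-V/def2-TZVP gives electronic reaction energies of +8.3 kcal/mol for the acetyl(methyl)amino member and +18.0 kcal/mol for the trimethylsilyl member.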